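Put yourself where the forecaster stood. It could see the structures, the bonds that change, the level and the medium. It could not see a single number of the calculation: no energy, no length, no bond order. So let us start from the same drawing, and you can judge for yourself what a reader of structures has to work with.

Here it is: `C/[N+:2]([CH2-:6])=[CH:9]\[C:4](C)=O.CS[C:7]#[C:8]C>>CS[C:7]1=[C:8](C)[C@@H:9]([C:4](C)=O)[N:2](C)[CH2:6]1`.

As drawn, from left to right, this step is a 1,3-dipolar cycloaddition of an azomethine ylide to an alkyne.

Partner A is `[CH2-:6]/[N+:2](C)=[CH:9]/[C:4](C)=O`, which bears N2, C4, C6 and C9, and partner B is `C[C:8]#[C:7]SC`, which bears C7 and C8.

What can you read off? In partner A, N2 carries a methyl group and a formal positive charge. N2 is joined to C6, a methylene end with a formal negative charge, and by a double bond to C9. C9 carries the acetyl group, whose carbonyl carbon is C4. In partner B, C7 and C8 share a triple bond; C7 carries the methylthio group and C8 carries a methyl group. Which bonds have to form? Two of them: C9-C8 and C6-C7. The product holds a five-membered ring.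

Now the reasoning. What would you make of the two ends of partner A? The forecaster reasoned that C6 was a bare carbanion end and the most nucleophilic site of the dipole. It reasoned that the acetyl group on C9 withdrew charge. It expected the C6-C7 distance at the transition state to be clearly shorter than the C9-C8 distance, and it expected C9-C8 to stay long.

What about the height of the climb? The forecaster reasoned that the alkyne lacked a strong acceptor and that the acetyl group stabilised the ylide. It concluded that the electronic demand was mismatched. It assumed an entropic cost for bringing two molecules together. Both arguments should push the free-energy barrier upward.

And where on the path should the saddle point lie? The forecaster judged the step to be strongly exergonic, so it expected the transition state to sit early on the path. Both forming bonds should stay long there, and the ylide should keep close to its starting geometry.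

With that in mind, turn to the calculation. Here the level is ωB97M-V/def2-TZVP//B3LYP-D3(BJ)/def2-SVP in the gas phase, energies are told in free energy (low modes after Grimme, 1 M) and a barrier is measured from the separated molecules, save where something else is named. The climb itself comes to a barrier of 17.0 kcal/mol in free energy (low modes after Grimme, 1 M) above the separated molecules at ωB97M-V/def2-TZVP//B3LYP-D3(BJ)/def2-SVP in the gas phase. The blind forecast of 27.0 kcal/mol for the barrier in free energy (low modes after Grimme, 1 M) above the separated molecules at ωB97M-V/def2-TZVP//B3LYP-D3(BJ)/def2-SVP in the gas phase turned out 10.0 kcal/mol too high.

And the step as a whole? The two sides of the reaction stand apart by a -58.7 kcal/mol reaction energy in free energy (low modes after Grimme, 1 M) between the separate, relaxed molecules of the two sides at ωB97M-V/def2-TZVP//B3LYP-D3(BJ)/def2-SVP in the gas phase.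

Next, look at the saddle point itself. The optimised structure has a single imaginary frequency of 308i cm-1. See how that motion divides: C9-C8 makes up 34% of the stretching of the two forming bonds in the imaginary mode, and C6-C7 makes up 66% of the stretching of the two forming bonds in the imaginary mode. Along the path the bonds change in one stage.

How long are the forming bonds? Take the bond to the acetyl-bearing carbon: the structure has C9-C8 measuring 2.51 Å at the transition state. The forecast of 2.50 Å for C9-C8 turned out 0.01 Å too short, which counts as a hit. Now the bond to the methylene end, with C6-C7 measuring 2.30 Å. The forecast of 2.25 Å for C6-C7 turned out 0.05 Å too short, which counts as a hit. For scale, take C9-C8 measuring 1.53 Å at the product end of the path and C6-C7 measuring 1.52 Å.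

What do the frontier orbitals say? Partner A brings the HOMO of partner A at -5.2 eV at B3LYP-D3(BJ)/def2-SVP and the LUMO of partner A at -1.5 eV at B3LYP-D3(BJ)/def2-SVP. Partner B brings the HOMO of partner B at -5.8 eV at B3LYP-D3(BJ)/def2-SVP and the LUMO of partner B at 0.2 eV at B3LYP-D3(BJ)/def2-SVP. Pair them across: the gap from the HOMO of partner A to the LUMO of partner B at B3LYP-D3(BJ)/def2-SVP, 5.4 eV, is larger than the gap from the HOMO of partner B to the LUMO of partner A at B3LYP-D3(BJ)/def2-SVP, 4.3 eV.

What does it cost to bend the two molecules into this geometry? The electronic distortion energy of partner A at B3LYP-D3(BJ)/def2-SVP in the gas phase, 7.3 kcal/mol, is smaller than that of partner B, 10.4 kcal/mol. Set against that stands an electronic interaction energy of -17.3 kcal/mol between the two distorted partners at the transition state at B3LYP-D3(BJ)/def2-SVP in the gas phase.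

Now to the electrons. The bond orders are of Wiberg's kind, in the IAO basis and the charges are IAO charges, at B3LYP-D3(BJ)/def2-SVP. Between the two molecules, partner A has given up 0.11 e of charge at the transition state, and partner B has taken up 0.11 e of charge at the transition state. Among the bonds present from the start, you find a C8-C7 bond order of 2.44 at the transition state, a C9-C4 bond order of 1.17 and a C6-N2 bond order of 1.40. The forming bonds come next, with a C9-C8 bond order of 0.21 and a C6-C7 bond order of 0.27. The pair of them also gives a synchronicity of 0.88 at the transition state.

So how far along the path is this structure? On average the two forming bonds stand at 24% of their change in bond order at the transition state. The blind forecast that the transition state would be early holds: the saddle point is early.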